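I start with what is drawn in `C1CCC(/[CH:1]=[CH:6]/[O:7][CH2:2][CH:5]=[CH2:9])C1`. C1 carries a cyclopentyl ring and is double-bonded to C6. C6 is bonded to O7, and O7 to the methylene carbon C2. C2 is bonded to C5, and C5 is double-bonded to the terminal methylene C9. I read that as an enol ether joined to an allyl group through oxygen.

Now the product, `C1CCC([C@@H:1]([CH2:9][CH:5]=[CH2:2])[CH:6]=[O:7])C1`. C1 is joined to C9 there, and C2 is a free alkene end. I commit to the bond list. C1-C9 forms. O7-C2 breaks. C6-O7 rises to a double bond, which gives the aldehyde. C2-C5 rises to a double bond. C1-C6 drops to a single bond. C5-C9 drops to a single bond. C1 ends up as a stereocentre bearing the ring, the allyl group and the aldehyde carbon.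

At the saddle point the reacting atoms form a ring of six atoms, and its shape is a boat. The saddle point and the minima on both sides were optimised at B3LYP-D3(BJ)/def2-SVP; every other level is a single point on those structures.

How high is the barrier, and what does the step release? I fix the convention: barriers are counted from the reactant at its lowest located minimum; unless something else is named they are given in electronic energy, in the gas phase, at B3LYP-D3(BJ)/def2-SVP. The optimised structures yield a 30.4 kcal/mol barrier in electronic energy above the reactant at its lowest located minimum at B3LYP-D3(BJ)/def2-SVP in the gas phase. For the two sides I get a reaction energy in electronic energy between the separate, relaxed molecules of the two sides at B3LYP-D3(BJ)/def2-SVP in the gas phase that comes to -17.2 kcal/mol.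

What does the number become at the other levels? I keep the functional name and change the basis set. That single point has a 29.1 kcal/mol barrier in electronic energy above the reactant at its lowest located minimum at B3LYP-D3(BJ)/6-31G(d)//B3LYP-D3(BJ)/def2-SVP in the gas phase. As a shift, going from B3LYP-D3(BJ)/def2-SVP to B3LYP-D3(BJ)/6-31G(d)//B3LYP-D3(BJ)/def2-SVP, in electronic energy in the gas phase, lowers the barrier, counted from the reactant at its lowest located minimum, by 1.3 kcal/mol.

Next the level without the dispersion term in its name. Here I find a 33.0 kcal/mol barrier in electronic energy above the reactant at its lowest located minimum at B3LYP/6-31G(d)//B3LYP-D3(BJ)/def2-SVP in the gas phase. Against the geometry's own level, going from B3LYP-D3(BJ)/def2-SVP to B3LYP/6-31G(d)//B3LYP-D3(BJ)/def2-SVP, in electronic energy in the gas phase, raises the barrier, counted from the reactant at its lowest located minimum, by 2.6 kcal/mol.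

Now the next functional name. The calculation gives a 33.9 kcal/mol barrier in electronic energy above the reactant at its lowest located minimum at PBE0-D3(BJ)/def2-SVP//B3LYP-D3(BJ)/def2-SVP in the gas phase. Here going from B3LYP-D3(BJ)/def2-SVP to PBE0-D3(BJ)/def2-SVP//B3LYP-D3(BJ)/def2-SVP, in electronic energy in the gas phase, raises the barrier, counted from the reactant at its lowest located minimum, by 3.6 kcal/mol.

One level remains. It comes out as a 37.9 kcal/mol barrier in electronic energy above the reactant at its lowest located minimum at ωB97X-D/def2-SVP//B3LYP-D3(BJ)/def2-SVP in the gas phase. For this one, going from B3LYP-D3(BJ)/def2-SVP to ωB97X-D/def2-SVP//B3LYP-D3(BJ)/def2-SVP, in electronic energy in the gas phase, raises the barrier, counted from the reactant at its lowest located minimum, by 7.5 kcal/mol.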